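The bonds that have to be made and broken, named by their atom labels, are read from the drawn step `C/[CH:2]=[C:9](\C(F)F)[O:5][B:6](C)C.[CH2:3]=[O:4]>>C[C@@H:2]([C:9](C(F)F)=[O:5])[CH2:3][O:4][B:6](C)C`. The step drawn here, read from left to right, is an aldol addition of a boron enolate to an aldehyde over a ring of six in which boron passes from the enolate's oxygen to the aldehyde's. The left side holds two molecules. The enolate `C/[CH:2]=[C:9](\C(F)F)[O:5][B:6](C)C` has a double bond between C2 and C9, with a methyl group on C2 and a difluoromethyl group on C9; O5 links C9 to B6, and B6 bears two methyl groups. The aldehyde `[CH2:3]=[O:4]` is formaldehyde, and its carbon C3 is a methylene end doubly bound to O4. The right side holds one molecule, `C[C@@H:2]([C:9](C(F)F)=[O:5])[CH2:3][O:4][B:6](C)C`, a ketone at C9 that carries a boron-bound oxygen, O4, on its chain. Two bonds are new on this side: C2-C3 joins the enolate carbon C2 to the methylene carbon C3, and B6-O4 ties boron to the oxygen of the aldehyde. One bond is gone: O5-B6 breaks. The drawn orders of the bonds next to these change as well. C2-C9 drops to a single bond, C9-O5 rises to a double bond, and O4-C3 drops to a single bond. C2, which carries one hydrogen on both sides, is drawn as a stereocentre on the product side. For both reaction energies the reactant side's energy is taken off the product side's: a difference between the separate, relaxed molecules of the two sides; in this class two molecules become one; a single level serves throughout, B3LYP-D3(BJ)/def2-SVP in the gas phase, for geometries and harmonic frequencies too; ideal gases, 1 atm for each species, 298.15 K: so the free energies are defined; the entropy term is the step's change of entropy times minus the temperature, and entropy that is lost gives that term a plus sign. For this step the calculation gives a reaction energy of -32.8 kcal/mol in electronic energy and of -16.8 kcal/mol in free energy: its correction is +16.0 kcal/mol. The entropy term, taken alone, is +12.5 kcal/mol: joining two molecules into one turns translation and rotation into vibration; what is left of the correction, +3.5 kcal/mol, is zero-point energy and thermal enthalpy. Class aside, over 30,148 computed steps in which two molecules become one, none larger than 28 non-hydrogen atoms, the median correction is +18.1 kcal/mol, four in five from +16.0 kcal/mol to +19.8 kcal/mol; where no class is known, the rule by the count of molecules serves: add 18.1 kcal/mol to the electronic reaction energy and keep a margin of 2.1 kcal/mol. The margin is too narrow for some kinds of joining, though, whose correction is only about 15 kcal/mol. Within the class, over 70 counted steps, the correction has its median at +16.3 kcal/mol; +15.0 kcal/mol to +16.9 kcal/mol holds four of five; the step told here stands inside that range. Knowing the class sharpens the estimate: add 16.3 kcal/mol to the electronic reaction energy of a further step to reach the one in free energy, margin 1.3 kcal/mol (how far that range reaches from its median: at least four in five of the counted steps stay within that margin); neither margin says how accurate a reaction energy is at this level: each measures the spread of the correction. For this step the count of molecules alone leads to -14.7 kcal/mol, the calculation to -16.8 kcal/mol: a gap of 2.1 kcal/mol, inside the count's margin of 2.1 kcal/mol. The class's rule on this step: -32.8 kcal/mol plus 16.3 kcal/mol gives -16.5 kcal/mol, which lies 0.3 kcal/mol from the computed -16.8 kcal/mol, inside the class's margin of 1.3 kcal/mol; on this step the class's rule is the closer of the two.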